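In `C/[CH:7]=[CH:3]/[CH2:1][O:8]/[CH:6]=[CH:2]/c1ccccn1>>C[C@@H:7]([CH:3]=[CH2:1])[C@@H:2](c1ccccn1)[CH:6]=[O:8]`, the bonds to deal with are C2-C7, which has to form, and O8-C1, which has to break. The reactant is an open-chain ether with O8 between C1 and C6. On one side of the oxygen, C1 is a methylene carbon joined to C3, and C3 is double-bonded to C7, which carries a methyl group. On the other side, C6 is double-bonded to C2, and C2 carries a pyridine ring, attached through the ring carbon next to the ring nitrogen.

The step drawn here, read from left to right, is a Claisen-type [3,3]-sigmatropic rearrangement of an allyl vinyl or allyl aryl ether, sulfide or amine.

Going through the atoms one by one, C2-C7 forms as a new bond between the outer ends of the two double bonds. O8-C1 breaks, and the oxygen stays on C6. C6-O8 rises to a double bond, which gives the aldehyde group of the product. C1-C3 rises to a double bond, with C1 now the terminal methylene of a vinyl group. C2-C6 drops to a single bond, and C3-C7 drops to a single bond.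

The product is an open-chain aldehyde. C2 holds a hydrogen, the pyridine ring, the aldehyde carbon C6 and C7. C7 holds a hydrogen, the methyl group, the vinyl carbon C3 and C2. Both are stereocentres, and the product as drawn has a defined configuration at each.

Among the reacting atoms, two carry a group other than hydrogen: C7 has the methyl group and C2 has the pyridine ring. The new bond C2-C7 joins exactly those two carbons. C1, C3 and C6 carry hydrogens alone, and O8 carries none. The bonds of the pyridine ring stay as drawn on both sides of the reaction.

In the calculation, the reacting atoms C1, C3, C7, C2, C6 and O8 make a ring of six atoms at the saddle point, in a chair. A path runs from that saddle point down to the ether at one end and the aldehyde at the other. How far have C2-C7 and O8-C1 come at that saddle point, and where does this step stand among others of its class?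

At B3LYP-D3(BJ)/def2-SVP in the gas phase: electronic energies, counted from the minimum at the reactant end of the path; a bond's progress is the share made of its change in Wiberg bond order between the path's two ends. The barrier comes to 25.2 kcal/mol, the reaction energy to -9.4 kcal/mol. The saddle point in numbers: C2-C7 2.43 Å (bond order 0.26) and O8-C1 2.01 Å (bond order 0.35). At the saddle point the two forming and breaking bonds have come 45% of their way on the mean; its class, 2,117 steps computed alike, has a median of 44%, with eight of ten from 37% to 54%: this step lies inside that span. Up to a reaction energy of -16.3 kcal/mol, their median, these steps make up the more downhill half, with saddle points at a median of 41%; the other half at 46%: in this class the bonds have come less far at the saddle points of the more downhill steps; this step is of the less downhill half. Three classes, computed alike and ordered by their median reaction energies, each with that median and, behind it, the median of how far the bonds have come at its saddle points: 158 steps of the kind a 1,3-dipolar cycloaddition of an azimine to an alkyne: -51.5 kcal/mol, 30%; this step's own class, 2,117 steps: -16.3 kcal/mol, 44%; 143 steps of the kind a [2+2] cycloreversion of a beta-lactone to a ketene and a carbonyl compound: +25.4 kcal/mol, 62%. A next step of this step's class has 10 points to allow for around the class's median: eight of ten or more of its steps keep within that; less far the more downhill that next step is.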